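Two bonds are at stake in `COC(OC)[C:8](=[CH2:9])[CH2:2][N:1]=[N+:5]=[N-:6]>>COC(OC)[C:8]([CH2:9][N:6]=[N+:5]=[N-:1])=[CH2:2]`: N6-C9 forms and N1-C2 breaks. The step drawn here, read from left to right, is a [3,3]-sigmatropic shift of an allylic azide (Winstein rearrangement). The molecules on the two sides of this step are the same, though atoms have changed places: the step is degenerate.

Start with the drawing. The azide hangs on C2 through N1, and N5 stands in the middle of its three nitrogens. N6 starts as the outer nitrogen, bonded only to N5, and has to reach C9, the methylene end of the double bond. N1 ends as the outer nitrogen of the azide on the other side of the arrow. C8 stands in the middle of the three carbons and carries a carbon with two methoxy groups. C2-C8 rises to a double bond and C8-C9 drops to a single bond, which leaves C2 as the methylene end of the new double bond.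

How long are the two reacting bonds at the saddle point, and how far has each come? The optimised structure has N6-C9 at 2.09 Å and N1-C2 at 2.07 Å at the transition state. Here, by bond order is meant the Wiberg bond order in the IAO basis, by charge the IAO charge, at B3LYP-D3(BJ)/def2-SVP. The same structure carries a bond order of 0.38 for N6-C9 at the transition state and a bond order of 0.39 for N1-C2. Measured against the two ends of the path, N6-C9 stands at 39% of its change in bond order, and N1-C2 stands at 60% of its change in bond order. The two forming and breaking bonds have made 50% of their change in bond order on average. Where does that put the saddle point between reactant and product? The saddle point is central, and the path runs in one stage.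

What has happened meanwhile to the three carbons and the three nitrogens? The carbon unit has a bond order of 1.43 for C2-C8 at the transition state and a bond order of 1.45 for C8-C9. The nitrogen chain has a bond order of 1.90 for N5-N6 and a bond order of 1.89 for N1-N5.

What does the motion across the saddle point look like? The structure has a single imaginary frequency of 345i cm-1, and N6-C9 makes up 50% of the stretching of the two forming and breaking bonds in the imaginary mode.

How does charge look on the two atoms of the new bond? The calculation has N6 with a charge of -0.19 e at the reactant end of the path and N6 with a charge of -0.29 e at the transition state. On the carbon side stand C9 with a charge of -0.29 e at the reactant end of the path and C9 with a charge of -0.18 e at the transition state.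

That leaves the energy. For what comes now, the level is ωB97M-V/def2-TZVP//B3LYP-D3(BJ)/def2-SVP in the gas phase, the energies are given in free energy (harmonic, 1 M) and a barrier is counted from the minimum at the reactant end of the path, unless something else is named. How high is the climb? The path crosses a barrier of 26.2 kcal/mol in free energy (harmonic, 1 M) above the minimum at the reactant end of the path at ωB97M-V/def2-TZVP//B3LYP-D3(BJ)/def2-SVP in the gas phase. And where does the step end? It closes with a reaction energy that comes to -1.1 kcal/mol in free energy (harmonic, 1 M) between the minima at the two ends of the path at ωB97M-V/def2-TZVP//B3LYP-D3(BJ)/def2-SVP in the gas phase.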